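`COC(=O)[CH:9]=[N+:1]=[N-:6].C[C:4](C)=[S:7]`

Which bonds have to be made and broken between C9, N1, N6, C4 and S7 in `COC(=O)[CH:9]=[N+:1]=[N-:6].C[C:4](C)=[S:7]>>COC(=O)[C@@H:9]1[N:1]=[N:6][C:4](C)(C)[S:7]1`, and what stands at these atoms?

As drawn, from left to right, this step is a 1,3-dipolar cycloaddition of a diazo compound to a thiocarbonyl group.

C9-S7 and N6-C4 are the two bonds that form. None of the drawn bonds breaks: C9-N1 drops to a single bond, and S7-C4 drops to a single bond. The diazo compound `COC(=O)[CH:9]=[N+:1]=[N-:6]` is methyl diazoacetate. Its chain runs C9, N1, N6, joined by double bonds, with a formal positive charge on N1 and a formal negative charge on N6. C9 carries one hydrogen and the methyl ester group, attached through its carbonyl carbon. The thiocarbonyl partner `C[C:4](C)=[S:7]` is thioacetone: C4 carries two methyl groups and is double-bonded to S7. In the product `COC(=O)[C@@H:9]1[N:1]=[N:6][C:4](C)(C)[S:7]1`, C9, N1, N6, C4 and S7 make up a ring of five atoms, drawn with no formal charges. N1 and N6 are joined by a double bond in that ring, and S7 bridges C4 and C9. C9, bearing the hydrogen and the ester group, is drawn as a stereocentre.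

A solvent model enters by single points alone, on the geometries optimised in the gas phase; every barrier here is an electronic energy at B3LYP-D3(BJ)/def2-SVP; a barrier is counted from the separated molecules. This step has a barrier of 6.0 kcal/mol in the gas phase and one of 7.1 kcal/mol in a conductor-like polarizable continuum model of toluene: the change of medium shifts the barrier by +1.1 kcal/mol. Looking at all 46 counted steps of this class, the median of the shifts is +0.9 kcal/mol, and +0.4 kcal/mol to +1.4 kcal/mol is the span of eight in ten; this step is one of the counted; it lies within that span. As for a further step of this class, the class's rule gives that step's barrier in the conductor-like model of toluene as the one in the gas phase plus 0.9 kcal/mol; the margin on that is 0.5 kcal/mol, the span's greatest distance from the median; no error of a continuum model is in that margin, only the spread of the shift; with 0.5 kcal/mol of margin on 0.9 kcal/mol, eight cases of ten share the sign of the shift, while its size runs from +0.4 kcal/mol to +1.4 kcal/mol. Worked through for this step, 6.0 kcal/mol plus 0.9 kcal/mol equals 6.9 kcal/mol; computed in the conductor-like model of toluene, the barrier is 7.1 kcal/mol; the gap, 0.2 kcal/mol, lies inside the margin; had nothing been added, 1.1 kcal/mol would lie between the two.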